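What has to be made and broken in `CCC(=O)C[N+:8]([B-:9](F)(F)[CH2:3][CH:6]=[CH2:7])=[CH2:4]>>CCC(=O)C[N:8]([B:9](F)F)[CH2:4][CH2:7][CH:6]=[CH2:3]`? C7-C4 has to form and C3-B9 has to break. As drawn, from left to right, this step is a transfer of the allyl group from boron to the imine carbon within the adduct of an allylborane with an imine, over a ring of six, giving an aminoborane.

A careful reader checks the rest against the drawing. B9 carries two fluorine atoms, the allyl carbon C3 and N8. N8 carries the methylene carbon C4 and the chain with the ketone. The allyl chain runs C3, C6, C7, and its other end, C7, is the carbon that meets C4. In the drawn product, C6-C3 rises to a double bond, C7-C6 drops to a single bond and N8-C4 drops to a single bond. The reactant bears a formal plus on N8 and a formal minus on B9; the product bears neither charge.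

Where do the structures behind any energy come from? The saddle point and the minima on both sides were optimised at B3LYP-D3(BJ)/def2-SVP in gas phase. At the saddle point the reacting atoms form a ring of six atoms, in a chair. Every other level named below is a single point on those structures.

Two questions stay open. How high is the barrier, and what energy separates the two ends of the step? And how far does each number depend on the level used?

Unless the sentence names something else, read every energy as electronic energy at B3LYP-D3(BJ)/def2-SVP in the gas phase and every barrier as measured from the reactant at its lowest located minimum.

For the height, the calculation gives a barrier of 4.2 kcal/mol at B3LYP-D3(BJ)/def2-SVP in the gas phase, in electronic energy, above the reactant at its lowest located minimum. The step from end to end comes out with a -24.7 kcal/mol reaction energy at B3LYP-D3(BJ)/def2-SVP in the gas phase, in electronic energy, between the reactant and the product, each at its lowest located minimum.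

What stands at B3LYP/def2-SVP? Here the computed answer is a barrier of 5.3 kcal/mol at B3LYP/def2-SVP//B3LYP-D3(BJ)/def2-SVP in the gas phase, in electronic energy, above the reactant at its lowest located minimum. Beside it stands a -25.6 kcal/mol reaction energy at B3LYP/def2-SVP//B3LYP-D3(BJ)/def2-SVP in the gas phase, in electronic energy, between the reactant and the product, each at its lowest located minimum. What does the dispersion term itself do to the barrier? At B3LYP-D3(BJ)/def2-SVP, in electronic energy, the D3(BJ) dispersion term lowers the barrier, counted from the reactant at its lowest located minimum, by 1.1 kcal/mol.

The next question concerns the basis set. The calculation arrives at a barrier of 3.7 kcal/mol at B3LYP-D3(BJ)/6-31G(d)//B3LYP-D3(BJ)/def2-SVP in the gas phase, in electronic energy, above the reactant at its lowest located minimum. Next to it stands a -25.2 kcal/mol reaction energy at B3LYP-D3(BJ)/6-31G(d)//B3LYP-D3(BJ)/def2-SVP in the gas phase, in electronic energy, between the reactant and the product, each at its lowest located minimum. How far is that barrier from the one at the level of the geometry? Set against B3LYP-D3(BJ)/def2-SVP, B3LYP-D3(BJ)/6-31G(d)//B3LYP-D3(BJ)/def2-SVP moves the barrier, counted from the reactant at its lowest located minimum, by 0.5 kcal/mol: the two values count as about the same; both barriers are in electronic energy in the gas phase.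

Another name now has to be tested, on that same basis set. The computed barrier is now a barrier of 4.6 kcal/mol at M06-2X/6-31G(d)//B3LYP-D3(BJ)/def2-SVP in the gas phase, in electronic energy, above the reactant at its lowest located minimum. Alongside stands a -27.3 kcal/mol reaction energy at M06-2X/6-31G(d)//B3LYP-D3(BJ)/def2-SVP in the gas phase, in electronic energy, between the reactant and the product, each at its lowest located minimum. And the distance from the level of the geometry? Set against B3LYP-D3(BJ)/def2-SVP, M06-2X/6-31G(d)//B3LYP-D3(BJ)/def2-SVP moves the barrier, counted from the reactant at its lowest located minimum, by 0.4 kcal/mol: the two values count as about the same; both barriers are in electronic energy in the gas phase.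

One level remains to be asked, with a different basis set again. Its answer for the height is a barrier of 6.1 kcal/mol at M06-2X/def2-TZVP//B3LYP-D3(BJ)/def2-SVP in the gas phase, in electronic energy, above the reactant at its lowest located minimum. For the two ends of the step it has a -26.7 kcal/mol reaction energy at M06-2X/def2-TZVP//B3LYP-D3(BJ)/def2-SVP in the gas phase, in electronic energy, between the reactant and the product, each at its lowest located minimum. What separates this barrier from the first one? Set against B3LYP-D3(BJ)/def2-SVP, M06-2X/def2-TZVP//B3LYP-D3(BJ)/def2-SVP raises the barrier, counted from the reactant at its lowest located minimum, by 1.9 kcal/mol; both barriers are in electronic energy in the gas phase.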